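Bonds to make and break in `Cc1ccc([N+:5](=[CH2:7])[CH-:9]/[CH:3]=[CH:1]\[CH3:4])cc1>>Cc1ccc([N:5]([CH3:7])/[CH:9]=[CH:3]\[CH:1]=[CH2:4])cc1`: H4-C7 forms and H4-C4 breaks. The step drawn here, read from left to right, is a [1,6] shift of hydrogen from a methyl group, cis to the dipole on the far carbon of the vinyl group, to the methylene end of a vinyl azomethine ylide, giving an N-methyl-1-aminodiene. The reactant is a neutral molecule drawn with two formal charges: plus on N5, minus on C9. N5 carries three groups: the para-tolyl ring, C7 as a methylene joined to it by a double bond, and C9. C9 bears one hydrogen and is singly bonded to C3. C3 and C1 share a double bond, each bears one hydrogen, and C9 and C4 stand cis across that bond. C4 is the methyl group and holds H4 with two further hydrogens. Along the chain, H4 leaves C4 and lands on C7, with C1, C3, C9 and N5 lying between them. In the same step C4-C1 rises to a double bond, C3-C9 rises to a double bond, C1-C3 drops to a single bond and N5-C7 drops to a single bond. The product has no formal charge: N5 bears C7 as a methyl group, C4 is a terminal methylene, and N5 and C1 stand cis across the new C3-C9 double bond. Both barriers are electronic energies in the gas phase, counted from the reactant at its lowest located minimum, on geometries from B3LYP-D3(BJ)/def2-SVP. This step's barrier reads 7.4 kcal/mol at B3LYP/def2-SVP and 5.3 kcal/mol at B3LYP-D3(BJ)/def2-SVP, a move by -2.1 kcal/mol. The median move among 127 steps of its class computed alike is -1.5 kcal/mol; the middle eight tenths reach from -2.2 kcal/mol to -0.2 kcal/mol: this step lies inside that span. For a next step computed alike, put the B3LYP-D3(BJ)/def2-SVP barrier at the B3LYP/def2-SVP barrier plus the class's median, allowance 1.3 kcal/mol: eight of ten or more of the steps counted came within the allowance. This step's own barriers, 7.4 kcal/mol at B3LYP/def2-SVP and 5.3 kcal/mol at B3LYP-D3(BJ)/def2-SVP, differ by 2.1 kcal/mol; once the median is added the distance is 0.6 kcal/mol (the sum: 5.9 kcal/mol): within the allowance. This step is one of the 127 steps counted.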